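The groups on and next to the reacting atoms can be read straight off the drawing: `C[CH2:3][C@@H:6](CCC#N)[N+:5](C)(C)[O-:8]>>C/[CH:3]=[CH:6]/CCC#N.C[N:5](C)[OH:8]`. As drawn, from left to right, this step is a Cope elimination. The starting material `C[CH2:3][C@@H:6](CCC#N)[N+:5](C)(C)[O-:8]` is an amine oxide. N5 carries two methyl groups, a formal positive charge and O8, which bears the formal negative charge. N5 is bonded to C6, a stereocentre drawn with one hydrogen and a two-carbon chain that ends in a cyano group. Next door, C3 carries a methyl group and two hydrogens, and one of those hydrogens is H3. On the product side stand two molecules. `C/[CH:3]=[CH:6]/CCC#N` is the alkene nitrile, with its double bond drawn trans between C3 and C6. `C[N:5](C)[OH:8]` is the hydroxylamine, in which O8 now carries the former H3. H3 passes from C3 to O8: H3-O8 forms and H3-C3 breaks. C6-N5 breaks, which takes N5 and O8 off the carbon chain. C3-C6 rises to a double bond. Neither product carries a formal charge.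

The barriers told here are electronic energies, all at B3LYP-D3(BJ)/def2-SVP; every structure stays as optimised in the gas phase; a solvent model changes the energy alone; every barrier is taken from the reactant at its lowest located minimum. For this step the calculation gives a barrier of 22.6 kcal/mol in a conductor-like polarizable continuum model of acetonitrile and of 21.6 kcal/mol in the SMD (solvation model based on density) continuum model of acetonitrile: a change of -1.0 kcal/mol. Among the steps counted for the class, 77 in all, the median of the shifts is -1.2 kcal/mol, and -1.6 kcal/mol to -0.8 kcal/mol is the span of eight in ten; this step does not belong to those counted and lies within that span. With a further step of the class in view, the barrier in the conductor-like model of acetonitrile less 1.2 kcal/mol serves as the estimate of the one in the SMD model of acetonitrile, the margin being 0.4 kcal/mol, the farthest that the span runs from its median; the margin takes up the spread of the shift: how near a continuum model comes to a real solvent is another matter. Carried out on this step, the rule gives 22.6 kcal/mol less 1.2 kcal/mol, that is 21.4 kcal/mol, while the SMD model of acetonitrile gives 21.6 kcal/mol, a distance of 0.2 kcal/mol, inside the margin; had nothing been taken off, 1.0 kcal/mol would lie between the two. On the same geometries the more reliable ωB97M-V/def2-TZVP puts this step's gas-phase barrier 10.0 kcal/mol higher than B3LYP-D3(BJ)/def2-SVP does.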